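`Clc1cccc([N:4]=[N+:8]=[N-:7])c1.CC(=O)O[CH:5]=[CH2:1]`

I start with the ring of five atoms in which the bonds change: N4, N8 and N7 from the azide, C5 and C1 from the alkene. I write the step out in full: `Clc1cccc([N:4]=[N+:8]=[N-:7])c1.CC(=O)O[CH:5]=[CH2:1]>>CC(=O)O[C@H:5]1[N:4](c2cccc(Cl)c2)[N:8]=[N:7][CH2:1]1`.

As drawn, from left to right, this step is a 1,3-dipolar cycloaddition of an azide to an alkene.

I read the left side now. The aryl ring carries the chlorine on one carbon and the azide on another, with one ring carbon between them. N4 is the azide nitrogen bonded to that ring. N8 is the central nitrogen and carries the plus charge. N7 is the terminal nitrogen and carries the minus charge. The alkene has two carbons. C5 bears the ester oxygen, and C1 is a methylene end.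

Now the right side. N4 is joined to C5, and N7 is joined to C1. Two bonds form, N4-C5 and N7-C1. The product holds a ring of five atoms. N4 keeps the aryl ring, and C5 keeps the ester oxygen. The ester group stays whole on both sides, and the chlorine stays on the aryl ring. N7 and N8 are drawn with a double bond on the right. C5 is drawn as a stereocentre. That is my list of what the drawing gives.

I will track the bonds by number, and by bond order is meant the Wiberg bond order in the IAO basis, by charge the IAO charge. N4-N8 drops to a single bond. C5-C1 drops to a single bond.

Energies come in now. Here the level is B3LYP-D3(BJ)/def2-SVP in the gas phase, energies are told in electronic energy and a barrier is measured from the complex of the two partners, save where something else is named. I put my eye on N4-C5 and N7-C1. 3% of the way along the stretch of the path in which the bonds change, the electronic energy at B3LYP-D3(BJ)/def2-SVP in the gas phase lies 9.4 kcal/mol above the complex of the two partners; N4-C5 measures 2.53 Å (bond order 0.06), N7-C1 measures 2.51 Å (0.07).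

I commit to one plain statement on the profile: the path has a single stage.

Where does the transition state lie? The transition state lies at 40% of the stretch of the path in which the bonds change.

How high is the barrier? The calculation gives a barrier that comes to 18.9 kcal/mol above the complex of the two partners, in electronic energy at B3LYP-D3(BJ)/def2-SVP in the gas phase. Beside it stands a barrier that comes to 23.4 kcal/mol above the complex of the two partners, in electronic energy at ωB97M-V/def2-TZVP//B3LYP-D3(BJ)/def2-SVP in the gas phase.

Is this transition state early or late? Early or late is judged here by the bond orders: on average the two forming bonds have come 35% of their way at the transition state (early under 40%, late over 60%), which makes it early; the place on the way, in per cent of the stretch, is a second measure.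

I return to N4-C5 and N7-C1 once more. 50% of the way along the stretch of the path in which the bonds change, the electronic energy at B3LYP-D3(BJ)/def2-SVP in the gas phase lies 17.6 kcal/mol above the complex of the two partners; N4-C5 measures 2.11 Å (bond order 0.40), N7-C1 measures 1.94 Å (0.57).

From the point at 50% of that stretch the energy has 40.6 kcal/mol yet to fall to the minimum at the product end of the path. The calculation gives a -23.0 kcal/mol reaction energy between the minima at the two ends of the path, in electronic energy at B3LYP-D3(BJ)/def2-SVP in the gas phase.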